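The question is how high the barrier is for the step `C[C@H:3]([CH2:8]CCC#N)[N+:4](C)(C)[O-:6]>>C/[CH:3]=[CH:8]/CCC#N.C[N:4](C)[OH:6]`, how long the breaking bonds are at the transition state, and where that transition state stands on the path.

The forecaster thought first of the negatively charged oxygen O6, which would swing over to H8 on C8 and abstract it. It reasoned that C3-N4 would break in the same motion.

As drawn, from left to right, this step is a Cope elimination.

The drawn structures give the frame for that thought. In the reactant `C[C@H:3]([CH2:8]CCC#N)[N+:4](C)(C)[O-:6]`, N4 bears a formal positive charge and O6 a formal negative charge. N4 also carries two methyl groups and is joined to C3. C3 carries one methyl group and is joined to C8, and C8 carries the chain that ends in the cyano group. The right side of the arrow shows the alkene `C/[CH:3]=[CH:8]/CCC#N` and the neutral molecule `C[N:4](C)[OH:6]`. Reading across the arrow, H8-C8 breaks, H8-O6 forms, C3-N4 breaks, and C8-C3 rises to a double bond.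

From these structures the forecaster went on to the groups nearby. It judged their effect to be limited. The forecaster reasoned that a secondary carbon at C3 would help C3-N4 stretch. The forecaster judged the cyano group too remote to have much electronic influence on H8. It assumed that H8 would behave like an ordinary secondary alkyl hydrogen. The forecaster thought that the reactant would already be set up for the transfer, and that no external base would be needed. The barrier was expected to come with no special activation. At the transition state, C3-N4 should be stretched well beyond a normal single bond, and H8-C8 should be elongated as well. The forecaster expected bond breaking and bond forming to run fairly synchronously with neither complete, which would leave the transition state in the middle of the path.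

Now to the calculation, and to the energy of the step. What follows is electronic energy with zero-point energy at ωB97M-V/def2-TZVP on geometries from B3LYP-D3(BJ)/def2-SVP in the gas phase, with each barrier counted from the reactant at its lowest located minimum, wherever nothing else is named. The climb from the reactant comes out as a barrier of 22.7 kcal/mol in electronic energy with zero-point energy above the reactant at its lowest located minimum at ωB97M-V/def2-TZVP//B3LYP-D3(BJ)/def2-SVP in the gas phase. Against that figure, the blind forecast of 28.0 kcal/mol for the barrier in electronic energy with zero-point energy above the reactant at its lowest located minimum at ωB97M-V/def2-TZVP//B3LYP-D3(BJ)/def2-SVP in the gas phase came out 5.3 kcal/mol too high. The balance of the whole step stands at a reaction energy of 1.7 kcal/mol in electronic energy with zero-point energy between the separate, relaxed molecules of the two sides at ωB97M-V/def2-TZVP//B3LYP-D3(BJ)/def2-SVP in the gas phase.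

The geometry comes next, beginning with the bond that gives up the hydrogen. The path carries it from H8-C8 at 1.10 Å at the reactant end of the path to H8-C8 at 1.31 Å at the transition state. The forecast of 1.35 Å for H8-C8 came out 0.04 Å too long, which counts as a hit. The carbon-nitrogen bond is the next distance to ask about. The computed path takes it from C3-N4 at 1.56 Å at the reactant end of the path to C3-N4 at 2.14 Å at the transition state. For this distance, the forecast of 2.05 Å for C3-N4 came out 0.09 Å too short, which counts as a hit. On the receiving side, the oxygen has H8-O6 at 1.29 Å, and the path closes with H8-O6 at 0.97 Å at the product end of the path. The four atoms of the moving group span an angle H8-C8-C3-N4 of 10° at the transition state.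

What remains is how far each bond has come. Bond orders are Wiberg bond orders in the IAO basis and charges are IAO charges, at B3LYP-D3(BJ)/def2-SVP. The two bonds to the moving hydrogen show a bond order of 0.49 for H8-C8 at the transition state and a bond order of 0.39 for H8-O6. The bond order of C3-N4 at the transition state, 0.38, is smaller than that of H8-C8, 0.49. The carbon-carbon bond of the alkene shows a bond order of 1.32 for C8-C3 at the transition state.

The charges on the oxygen and nitrogen can be read along the same stretch of path. O6 goes from O6 with a charge of -0.70 e at the reactant end of the path to O6 with a charge of -0.50 e at the transition state. The nitrogen goes from N4 with a charge of 0.27 e at the reactant end of the path to N4 with a charge of 0.10 e at the transition state. The moving hydrogen goes from H8 with a charge of 0.15 e at the reactant end of the path to H8 with a charge of 0.23 e at the transition state.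

Bond by bond, H8-C8 stands at 48% of its change in bond order, and H8-O6 stands at 47% of its change in bond order. H8-C8 and H8-O6 are about equally far along at the transition state. For the carbon-nitrogen bond, C3-N4 stands at 57% of its change in bond order at the transition state. The three forming and breaking bonds have made 51% of their change in bond order on average, and the calculation reports a synchronicity of 0.94 at the transition state. The path has a single stage. As to the look of the transition state, the blind forecast that the transition state would be central holds: the transition state is central.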